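How high is the barrier when these two molecules join, and where on the path does the transition state lie?

Good question, and the place to begin is the drawing itself: `[CH:4]#[N+:9][NH-:7].CCC[C:1]1=[CH:3]CCC1>>CCC[C@@:1]12CCC[C@@H:3]1[CH:4]=[N:9][NH:7]2`. Take the small partner, `[CH:4]#[N+:9][NH-:7]`, atom by atom. C4 carries one hydrogen and is joined to N9 by a triple bond. N9 bears the formal positive charge and has no hydrogen. N7 sits next to it, bears the formal negative charge and carries one hydrogen. Now the other partner, `CCC[C:1]1=[CH:3]CCC1`. Its ring holds five atoms, and the double bond runs between C1 and C3. C1 carries the propyl chain and a ring methylene group; C3 carries one hydrogen and a ring methylene group.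

Now compare the two sides of the arrow. C4-C3 forms and N7-C1 forms, and these are the two new bonds of the step. C3-C1 drops to a single bond, and C4-N9 is drawn as a double bond on the right. The propyl chain stays on C1, the hydrogen stays on C3, and N7 keeps its hydrogen. A new ring of five atoms closes through C1, C3, C4, N9 and N7, and it shares the edge C3-C1 with the old ring.

The step drawn here, read from left to right, is a 1,3-dipolar cycloaddition of a nitrile imine to an alkene.

Three things are open: where the transition state lies, how high it stands, and how far the forming bonds have come there. Two conventions come along with the numbers. The level is B3LYP-D3(BJ)/def2-SVP in the gas phase, the energies are given in electronic energy and a barrier is counted from the complex of the two partners, unless something else is named. The charges are IAO charges and the bond orders are of Wiberg's kind, in the IAO basis.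

Now follow the path from the reactant end. In the calculation, C4-C3 and N7-C1 are the bonds to watch: the point at 24% of the stretch of the path in which the bonds change has an electronic energy at B3LYP-D3(BJ)/def2-SVP in the gas phase of 9.8 kcal/mol above the complex of the two partners, with 2.33 Å for C4-C3 (bond order 0.22), 2.53 Å for N7-C1 (0.15).

Where does the transition state lie? The transition state comes at 28% of the stretch of the path in which the bonds change.

How high does it stand? The calculation gives a barrier of 9.9 kcal/mol at B3LYP-D3(BJ)/def2-SVP in the gas phase, in electronic energy, above the complex of the two partners. Beside it stands a barrier of 12.2 kcal/mol at ωB97M-V/def2-TZVP//B3LYP-D3(BJ)/def2-SVP in the gas phase, in electronic energy, above the complex of the two partners.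

How far have the two forming bonds come at the transition state? Early or late is judged here by the bond orders: on average the two forming bonds have come 23% of their way at the transition state (early under 40%, late over 60%), which makes it early; the place on the way, in per cent of the stretch, is a second measure. Along the path the bonds change in one stage.

Look at the same pair, C4-C3 and N7-C1, once more on the computed path: the point at 75% of the stretch of the path in which the bonds change has an electronic energy at B3LYP-D3(BJ)/def2-SVP in the gas phase of 23.6 kcal/mol below the complex of the two partners, with 1.65 Å for C4-C3 (bond order 0.91), 2.05 Å for N7-C1 (0.68).

From the point at 75% of that stretch the energy has 34.8 kcal/mol yet to fall to the minimum at the product end of the path. The step has a -58.4 kcal/mol reaction energy at B3LYP-D3(BJ)/def2-SVP in the gas phase, in electronic energy, between the minima at the two ends of the path.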